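`C[C:5](=[O:6])[C@H:3](C(F)F)[SiH:9](C)C>>C/[C:5]([O:6][SiH:9](C)C)=[CH:3]/C(F)F`

`C[C:5](=[O:6])[C@H:3](c1ccoc1)[SiH:9](C)C>>C/[C:5]([O:6][SiH:9](C)C)=[CH:3]/c1ccoc1`

One class holds both reactions shown: taken from left to right as drawn, either one is a 1,3-shift of a silyl group from carbon to oxygen.

One swap separates the two: the difluoromethyl member has a difluoromethyl group on C3, and the 3-furyl member has a 3-furyl group there. Everything else in the drawings is common to both, so the bond changes get told once. On the left-hand side of each reaction stands a ketone: C5 is double-bonded to O6, carries a methyl group and is bonded to C3. C3 holds one hydrogen, the varied group and a dimethylsilyl group, attached through Si9. On the right-hand side stands a silyl enol ether. The new bond is Si9-O6, and the bond that is gone is Si9-C3. In the same drawing, C3-C5 rises to a double bond and C5-O6 drops to a single bond. O6 now links C5 to the silicon, and C3 holds its hydrogen and the varied group. That group stands directly on C3, an atom whose bonds change, on both sides of both reactions. On the left-hand side, Si9 and C5 are its neighbours across C3. On the right-hand side, C5 is that neighbour, and Si9 stands on O6, beyond C5.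

A reaction energy is, for both members, the difference between the reactant and the product, each at its lowest located minimum, left-hand side subtracted from right-hand side; the four reaction energies are electronic energies, computed at B3LYP-D3(BJ)/def2-SVP; lower means more negative or less positive, and a lower member is named only where the two differ by more than 1.0 kcal/mol; the structures of reactants and products were optimised once, in the gas phase, and both media use them. In the gas phase, -6.9 kcal/mol is computed as the reaction energy of the difluoromethyl member, -11.3 kcal/mol as that of the 3-furyl member; the difference comes to 4.4 kcal/mol, and the lower value belongs to the 3-furyl member. Taken in a conductor-like polarizable continuum model of acetonitrile, the reaction energy is -5.7 kcal/mol in the difluoromethyl member's case and -9.8 kcal/mol in the 3-furyl member's; the two differ by 4.1 kcal/mol, with the 3-furyl member the lower. Subtracting the difluoromethyl member's reaction energy from the 3-furyl member's gives the energy of a formal exchange: the 3-furyl member's reaction forwards, the difluoromethyl member's backwards. The difluoromethyl member's reaction energy shifts by +1.2 kcal/mol between the gas phase and the conductor-like model of acetonitrile; the 3-furyl member's shifts by +1.5 kcal/mol; with its sign, the difference is -4.4 kcal/mol before and -4.1 kcal/mol after the change, 0.3 kcal/mol apart. In this class, where 196 pairs of 185 reactions are counted, the median sizes are 1.9 kcal/mol for the shift of a reaction energy and 0.4 kcal/mol for the change of a difference; in eight pairs out of ten the change stays at 0.7 kcal/mol or less; a lower member is named in the gas phase in 145 pairs; in the conductor-like model of acetonitrile that member stays lower in 135, gives way in none, and the call is too close in 10; that count includes this pair. If the pair is a new one of this class, take the difference in the conductor-like model of acetonitrile to be its value in the gas phase: within 0.7 kcal/mol of that value eight times out of ten; of the 145 ranked pairs the ranking survives in 135; single reaction energies are shifted at least twice as much, 1.9 kcal/mol against 0.4 kcal/mol in the median; whether the continuum model is right in itself, these counts do not say. For this pair the rule is off by 0.3 kcal/mol, a miss within the 0.7 kcal/mol that covers eight pairs in ten; the 3-furyl member stays the lower member, in the gas phase and in the conductor-like model of acetonitrile.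

How often such an estimate holds was counted on some computed cases of the class; for further cases it may hold less often.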